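Question: for `COC/[C:9](C)=[S+:2]/[O-:5].c1coc([C:6]#[CH:8])n1>>COC[C@:9]1(C)[S:2][O:5][C:6](c2ncco2)=[CH:8]1`, how high is the barrier, how long are the two forming bonds at the transition state, and where along the path does that saddle point stand?

The forecaster saw only the structures, the bonds that change, the level and the medium, and it saw no number of the calculation. As drawn, from left to right, this step is a 1,3-dipolar cycloaddition of a sulfine (a thiocarbonyl oxide) to an alkyne. Partner A is `COC/[C:9](C)=[S+:2]/[O-:5]`, which bears S2, O5 and C9, and partner B is `[CH:8]#[C:6]c1ncco1`, which bears C6 and C8. In partner A, C9 carries a methyl group and a methoxymethyl group and is doubly bonded to S2, which bears O5. In partner B, C6 carries the oxazole ring and is triply bonded to the terminal C8. C9-C8 and O5-C6 form, and the drawn product holds a ring of five atoms: C9, S2, O5, C6 and C8. C9-S2 drops to a single bond, and the ring keeps a double bond between C6 and C8.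

The forecaster reasoned that C9 would be the more nucleophilic end of the dipole and that C8 would be the more electrophilic end of the alkyne, since attack there would leave developing charge at C6 for the oxazole ring to delocalise. C9-C8 should thus be the shorter of the two partial bonds, and O5-C6 should trail it. The forecaster judged that the quaternary centre forming at C9 would keep the leading bond from being very short. For the barrier, the forecaster assumed a reactive dipole and an alkyne mildly activated by the oxazole ring. It reasoned that the cost of the quaternary centre and the lost conjugation between alkyne and oxazole would work against the reaction. From that balance the forecaster inferred a figure for the barrier, counted from the prereactive complex. Two partial bonds still long and an alkyne only mildly bent should mean a transition state midway along the path, and the forecaster concluded that it would be central.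

Now the calculation. The saddle point carries a single imaginary frequency of 395i cm-1. The path has a single stage. At the carbon end of the new ring, the optimised structure has C9-C8 measuring 2.07 Å at the transition state. The forecast of 2.20 Å for C9-C8 is 0.13 Å longer than the calculated value and counts as a hit. The oxygen end of the ring shows O5-C6 measuring 2.46 Å. The forecast of 2.50 Å for O5-C6 is 0.04 Å longer than the calculated value and counts as a hit.

How far have the bonds come at this point? Charges are IAO charges and bond orders are Wiberg bond orders in the IAO basis, at B3LYP-D3(BJ)/def2-SVP. The bond order of C9-C8 at the transition state, 0.42, is larger than that of O5-C6, 0.19. C9-C8 stands at 42% of its change in bond order at the transition state, and O5-C6 stands at 17% of its change in bond order. On average the two forming bonds stand at 30% of their change in bond order, and the saddle point has a synchronicity of 0.59 at the transition state. Among the bonds already present in the partners, the optimised structure has a bond order of 1.24 for C9-S2 at the transition state, a bond order of 2.41 for C8-C6 and a bond order of 1.19 for S2-O5. Along the path O5-C6 lags behind C9-C8. Turning to the motion across the saddle point, of the stretching of the two forming bonds in the imaginary mode, C9-C8 makes up 81%. The blind forecast that the transition state would be central does not hold: the saddle point is early.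

For the energies, unless something else is named, an energy here is an electronic energy at ωB97M-V/def2-TZVP on geometries from B3LYP-D3(BJ)/def2-SVP in the gas phase, and a barrier is counted from the complex of the two partners. On the orbital side of the two partners, the gap from the HOMO of partner A to the LUMO of partner B at B3LYP-D3(BJ)/def2-SVP, 5.1 eV, and the gap from the HOMO of partner B to the LUMO of partner A at B3LYP-D3(BJ)/def2-SVP, 4.9 eV, are about the same. The cost of reaching the saddle point shape comes next: the electronic distortion energy of partner A at B3LYP-D3(BJ)/def2-SVP in the gas phase, 16.7 kcal/mol, is larger than that of partner B, 8.6 kcal/mol. The 16.7 kcal/mol of electronic energy to distort partner A, the 8.6 kcal/mol of electronic energy to distort partner B and the electronic interaction energy of -12.9 kcal/mol between them add up to the barrier of 12.4 kcal/mol in electronic energy above the separated molecules at B3LYP-D3(BJ)/def2-SVP in the gas phase. The whole path spans a reaction energy in electronic energy between the minima at the two ends of the path at ωB97M-V/def2-TZVP//B3LYP-D3(BJ)/def2-SVP in the gas phase that comes to -44.4 kcal/mol. The step itself faces a barrier in electronic energy above the complex of the two partners at ωB97M-V/def2-TZVP//B3LYP-D3(BJ)/def2-SVP in the gas phase that comes to 29.2 kcal/mol. The blind forecast of 19.0 kcal/mol for the barrier in electronic energy above the complex of the two partners at ωB97M-V/def2-TZVP//B3LYP-D3(BJ)/def2-SVP in the gas phase lies 10.2 kcal/mol under the calculated value.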